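Let us put the drawn structures on the board: `[CH:2](=[CH2:3])C[C@@H](O)c1ccc(cc1)OCCCN1CCCCC1.C1CC([C:7]#[N+:4][O-:5])CCC1>>c1c(ccc([C@H](O)C[C@@H:2]2[O:5][N:4]=[C:7](C3CCCCC3)[CH2:3]2)c1)OCCCN1CCCCC1`. On the left we have the substrate, with a terminal alkene in which C3 is the methylene end and C2 carries one hydrogen and a methylene group. That methylene group joins C2 to the carbon bearing the hydroxyl group. The same carbon bears a benzene ring, and an ether chain on that ring ends in a six-membered ring with one nitrogen. Beside the substrate stands the cyclohexyl nitrile oxide, where C7 carries the cyclohexyl ring and is triple-bonded to N4, and N4 carries O5. The drawing gives N4 a positive formal charge and O5 a negative one. On the right we see C3-C7 and C2-O5 as new bonds. C3-C2 falls to a single bond, and C7-N4 is drawn as a double bond in the product. The product carries a new five-membered ring. Read left to right, the step is a cycloaddition of a nitrile oxide to a terminal alkene.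

Before any energy, we hear the forecaster out. The forecaster had the drawings, the changing bonds, the method and what was asked, and no number. The forecaster expected C3-C7 to be the shorter contact at the saddle point because C3 should be the more accessible end with the better overlap. The forecaster reasoned that C2-O5 should be the longer contact because C2 would carry the substituent and the oxygen end would make a looser contact. The forecaster judged that an alkene with no conjugating group would get only slight electronic help. The forecaster thought that the large substrate would gather dispersion contact with the cyclohexyl ring. The forecaster reasoned that the free hydroxyl group could donate its hydrogen to the developing oxygen of the nitrile oxide. The forecaster concluded that both effects should lower the barrier from the separated molecules in the gas phase.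

The neural network potential OrbMol v2 gave the energies and structures. The potential was fitted to ωB97M-V with def2-TZVPD. A small network trained on like steps at the potential's target DFT level corrected both geometries and energies. Throughout what comes next, numbers mean gas-phase electronic energy, counted from the isolated molecules.

So how high is the climb? Our answer from the calculation is a 5.7 kcal/mol barrier. The blind guess of 10.0 kcal/mol for the barrier turned out 4.3 kcal/mol too high. For the step as a whole we note a -52.3 kcal/mol reaction energy, between the isolated, relaxed molecules of both sides. A single initial conformer stands behind the barrier.

Now we look at the transition state itself. GFN2-xTB supplied both the charges and the Wiberg bond orders. How has charge moved between the two molecules? In the computed structure, the substrate has given up electron density at the saddle point, and the cyclohexyl nitrile oxide has taken up electron density at the transition state.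

Next we write up the bonds. For the new ones we read C3-C7 with a bond order of 0.28 at the saddle point and C2-O5 with a bond order of 0.19. Beside them stand C3-C2 with a bond order of 1.68, C7-N4 with a bond order of 2.11 and N4-O5 with a bond order of 1.34.

That leaves the distances on the board. For the new bonds, the calculation sets down a C3-C7 distance of 1.51 Å at the product end of the path and a C2-O5 distance of 1.45 Å at the path's product end. Against those, the saddle point has C3-C7 measuring 2.15 Å at the saddle point. The guess of 2.25 Å for C3-C7 turned out 0.10 Å too long. The other new contact comes with C2-O5 at 2.31 Å in the transition structure. The forecast of 2.45 Å for C2-O5 turned out 0.14 Å too long.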